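The groups at the reacting atoms can be read off the drawing: `COC(=O)[c:7]1c(=O)o[cH:5][cH:1][cH:8]1.CO[C:2](C)=[CH2:9]>>COC(=O)[C@:7]12C(=O)O[C@H:5]([CH:1]=[CH:8]1)[C@@:2](C)(OC)[CH2:9]2`. The step drawn here, read from left to right, is a Diels-Alder reaction of a 2-pyrone with an alkene.

What sits on the reacting carbons of the pyrone? C7 carries the methyl ester group and is bonded to the ring carbonyl carbon, so two carbonyl groups stand directly on it. C5 carries one hydrogen and is bonded to the ring oxygen. C8 and C1, each with one hydrogen, link these two ends: C8 is bonded to C7, and C1 to C5.

What sits on the alkene? C2 carries a methoxy group and a methyl group. C9 is a methylene end with two hydrogens.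

Which bonds change? Two bonds form. C7-C9 forms between the ester-bearing carbon and the methylene end. C5-C2 forms between the oxygen-bearing ring carbon and the alkene carbon with the methoxy and methyl groups. On the alkene, C9-C2 drops to a single bond. In the pyrone, C7-C8 drops to a single bond and C1-C5 drops to a single bond, while C8-C1 rises to a double bond.

What is new in the product? A six-membered carbocycle has appeared, and the lactone bridge spans it between C7 and C5. C7 now bears four carbons. C5 bears C2 beside its oxygen, its hydrogen and C1. C2 bears C5 and C9 beside its methoxy and methyl groups, and C9 is a methylene link between C2 and C7.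

On geometries from B3LYP-D3(BJ)/def2-SVP throughout: electronic energies in the gas phase, with barriers from the separated molecules. This step's barrier reads 20.3 kcal/mol at B3LYP-D3(BJ)/def2-SVP and 25.8 kcal/mol at B3LYP-D3(BJ)/def2-TZVP, a move by +5.5 kcal/mol. Its class, 180 steps computed alike, has a median of +4.8 kcal/mol for that change, with eight of ten from +4.0 kcal/mol to +6.1 kcal/mol: this step lies inside that span. What carries over to a next step computed alike is the barrier at B3LYP-D3(BJ)/def2-SVP plus the class's median, with an allowance of 1.3 kcal/mol, as an estimate of the barrier at B3LYP-D3(BJ)/def2-TZVP: of the steps counted, eight of ten or more bear that out. Two distances for this step: 5.5 kcal/mol between its barriers at B3LYP-D3(BJ)/def2-SVP and at B3LYP-D3(BJ)/def2-TZVP as they stand, 0.7 kcal/mol once the median is added (25.1 kcal/mol): the latter is within the allowance. This step belongs to the 180 steps counted.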